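`CC(C)C[C:5]([CH2:7][O:4][CH:2]=[CH2:9])=[CH2:1]`

The ring of atoms in which the bonds change has six members, C1, C5, C7, O4, C2 and C9, and at the transition state it is a boat. All six belong to one open-chain ether, `CC(C)C[C:5]([CH2:7][O:4][CH:2]=[CH2:9])=[CH2:1]`. Its oxygen, O4, joins two carbon fragments. On one side stands a vinyl group: C2, which carries one hydrogen, is double-bonded to the methylene end C9. On the other side stands the methylene carbon C7, which is attached to C5, and C5 is double-bonded to a second methylene end, C1. Read along the chain, the six atoms run from C9 through C2, O4, C7 and C5 to C1, and the two terminal carbons are unbonded in the reactant. The one substituent on these six atoms is an isobutyl group on C5, the central carbon of the three-carbon fragment, attached through its own methylene carbon. C1, C7 and C9 carry hydrogens alone.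

In the reaction, the new carbon-carbon bond C9-C1 forms and O4-C7 breaks. In the same step, C2-O4 rises to a double bond, C7-C5 rises to a double bond, C9-C2 drops to a single bond and C5-C1 drops to a single bond. The product, `CC(C)C[C:5](=[CH2:7])[CH2:1][CH2:9][CH:2]=[O:4]`, is an open-chain aldehyde and an isomer of the reactant. O4 is now the carbonyl oxygen on C2, and C2 still bears its hydrogen as the aldehyde carbon. C9 and C1 are two adjacent methylene groups in the chain that links C2 to C5. The isobutyl group stays on C5, whose double-bond partner is now the terminal methylene C7.

This reaction's class has a card, which rests on 54 reactions of our own computing; each is, as drawn, a Claisen-type [3,3]-sigmatropic rearrangement of an allyl vinyl or allyl aryl ether, sulfide or amine, and has a path that joins its two ends; all of them are computed here along the path that passes through a boat-shaped saddle point, and start from a 5-substituted allyl vinyl ether. A barrier counts from the minimum at the reactant end of the path; all energies are electronic, at ωB97M-V/def2-TZVP//B3LYP-D3(BJ)/def2-SVP in the gas phase. From 33.5 kcal/mol to 37.6 kcal/mol run the middle eight tenths of the card's barriers; the median of all is 35.9 kcal/mol. As an estimate for a member left out, the median of the others has a mean absolute error of 1.3 kcal/mol; for 83% of the members it lies within two kcal/mol. This reaction's own estimate, made without it, is 35.8 kcal/mol. Its calculated barrier is 36.2 kcal/mol. That lies inside the span of the card's middle eight tenths. The estimate came out 0.4 kcal/mol too low, a miss smaller than the card's mean error of 1.3 kcal/mol. At the saddle point, for C9-C1 eight of ten of the card's reactions have 2.31 Å to 2.43 Å, the card estimates 2.38 Å, and the calculation gives 2.40 Å; for O4-C7 eight of ten of the card's reactions have 1.87 Å to 1.97 Å, the card estimates 1.94 Å, and the calculation gives 1.94 Å. As judged by how far its bonds have changed, the saddle point is central.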